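Start with the reaction as drawn, `C[C:2]#[N+:9][N-:5][C:3](c1ccc(C(F)(F)F)cc1)=[CH2:7]>>C[C:2]1=[N:9][N:5]=[C:3](c2ccc(C(F)(F)F)cc2)[CH2:7]1`. The reacting chain runs C2, N9, N5, C3, C7. Besides N9, C2 carries only a methyl group. C3 carries a phenyl ring with a trifluoromethyl group in the para position, and C7 is a bare methylene end. As drawn, from left to right, this step is a 1,5-electrocyclisation of an N-vinyl nitrile imine.

Which bonds have to change? The drawing shows one new bond, C2-C7, and no bond breaks. The product `C[C:2]1=[N:9][N:5]=[C:3](c2ccc(C(F)(F)F)cc2)[CH2:7]1` holds a five-membered ring. Around the new bond, C3-C7 drops to a single bond and N5-C3 rises to a double bond, while C2-N9, drawn triple in the reactant, is drawn double in the product. N5-N9 is drawn single on both sides.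

What has to be known next is how much of this has happened at the saddle point. Has the new bond taken shape there, or has the rest of the chain moved ahead of it? By bond order is meant the Wiberg bond order in the IAO basis, by charge the IAO charge, at B3LYP-D3(BJ)/def2-SVP. The optimised structure has a C2-C7 distance of 2.42 Å at the transition state, set beside a C2-C7 distance of 1.50 Å at the product end of the path. Its new bond appears as C2-C7 with a bond order of 0.32 at the transition state, and C2-C7 stands at 25% of its change in bond order. This is an early transition state.

And the other bonds of the chain? Around N9 stand N5-N9 with a bond order of 1.33 at the transition state and C2-N9 with a bond order of 2.07. Around C3 stand N5-C3 with a bond order of 1.30 and C3-C7 with a bond order of 1.51. Does the path divide into separate stages? Along the path the bonds change in one stage.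

Is charge moving between the two carbons that meet? C7 has a charge of -0.37 e on C7 at the reactant end of the path, set beside a charge of -0.39 e on C7 at the transition state. C2 has a charge of 0.03 e on C2 at the reactant end of the path, set beside a charge of 0.08 e on C2 at the transition state.

That leaves the energy. Barriers are counted from the minimum at the reactant end of the path; unless something else is named they are given in electronic energy, in the gas phase, at ωB97X-D/def2-TZVP//B3LYP-D3(BJ)/def2-SVP. How high is the climb? The calculation gives a barrier in electronic energy above the minimum at the reactant end of the path at ωB97X-D/def2-TZVP//B3LYP-D3(BJ)/def2-SVP in the gas phase that comes to 16.6 kcal/mol. Does the surrounding medium alter that figure? Going from the gas phase to the SMD (solvation model based on density) continuum model of acetonitrile at B3LYP-D3(BJ)/def2-SVP, in electronic energy, moves the barrier, counted from the reactant at its lowest located minimum, by 0.2 kcal/mol, which counts as about the same. And where does the step finish? The closed ring is reached with a reaction energy of -48.7 kcal/mol in electronic energy between the minima at the two ends of the path at ωB97X-D/def2-TZVP//B3LYP-D3(BJ)/def2-SVP in the gas phase.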